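`C[N+:1]([B-:2](F)(F)[CH2:9][C:6](C#N)=[CH2:5])=[CH2:4]>>C[N:1]([B:2](F)F)[CH2:4][CH2:5][C:6](C#N)=[CH2:9]`

`C[N+:1]([B-:2](F)(F)[CH2:9][C:6](c1cccc(C#N)c1)=[CH2:5])=[CH2:4]>>C[N:1]([B:2](F)F)[CH2:4][CH2:5][C:6](c1cccc(C#N)c1)=[CH2:9]`

The two reactions drawn here belong to one class: read from left to right, each is a transfer of the allyl group from boron to the imine carbon within the adduct of an allylborane with an imine, over a ring of six, giving an aminoborane.

The single change between the two structures is the group on C6: a cyano group in the cyano member, and in the 3-cyanophenyl member a phenyl ring with a cyano group meta to its bond to C6. The rest of the two reactants is drawn alike. In each, N1 carries a positive formal charge and B2 a negative one, and the two atoms are bonded to each other. N1 also bears a methyl group and is double-bonded to the methylene carbon C4. B2 also bears two fluorine atoms and the allyl chain, which is attached through C9. C9 is bonded to C6, and C6 is double-bonded to the methylene carbon C5. The reacting atoms N1, B2, C9, C6, C5 and C4 form a ring of six atoms. In both reactions, C5-C4 forms and C9-B2 breaks. C5-C6 drops to a single bond, C6-C9 rises to a double bond, and N1-C4 drops to a single bond. The varied group therefore sits on C6, an atom that neither gains nor loses a bond, next to C5 and C9, which do. Each product is an aminoborane without formal charges: N1 bears the methyl group, the difluoroboron unit and the chain through C4 and C5, and C9 is now a methylene end on C6.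

For either member a barrier is the height above the reactant at its lowest located minimum; at 1.0 kcal/mol or less a gap counts as too close to call; electronic energy and the gas phase apply to every barrier here; one set of geometries, from B3LYP-D3(BJ)/def2-SVP, serves both levels.

At B3LYP-D3(BJ)/def2-SVP the calculation gives 10.4 kcal/mol for the cyano member and 4.7 kcal/mol for the 3-cyanophenyl member: the two lie 5.7 kcal/mol apart, and the 3-cyanophenyl member has the lower barrier.

The cyano member's barrier stands at 12.3 kcal/mol and the 3-cyanophenyl member's at 6.1 kcal/mol at B3LYP-D3(BJ)/def2-TZVP: the 3-cyanophenyl member has the lower barrier, by 6.2 kcal/mol.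

From B3LYP-D3(BJ)/def2-SVP to B3LYP-D3(BJ)/def2-TZVP the cyano member's barrier moves by +1.9 kcal/mol and the 3-cyanophenyl member's by +1.4 kcal/mol; the 3-cyanophenyl member's barrier less the cyano member's makes a gap of -5.7 kcal/mol before the change and of -6.2 kcal/mol after, a move of 0.5 kcal/mol.

With 182 pairs of 134 reactions of this class counted, a gap moves by 0.2 kcal/mol in the median where a barrier moves by 1.4 kcal/mol (sizes alone), and by 0.5 kcal/mol or less in eight pairs of ten; 117 of the pairs have a gap that is called at B3LYP-D3(BJ)/def2-SVP: at B3LYP-D3(BJ)/def2-TZVP the order is kept in 109 of these, turned round in none and too close to call in 8; the class's count takes in this pair too.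

Should a further pair of this class come up, the gap at B3LYP-D3(BJ)/def2-TZVP is estimated as the gap at B3LYP-D3(BJ)/def2-SVP, plus or minus 0.5 kcal/mol in eight cases of ten; a barrier by itself moves by 1.4 kcal/mol in the median, at least twice as far as a gap (0.2 kcal/mol); these numbers leave aside how near either level comes to the truth.

For this pair the gap's move is 0.5 kcal/mol: within the 0.5 kcal/mol that covers eight cases of ten; the 3-cyanophenyl member has the lower barrier at B3LYP-D3(BJ)/def2-SVP and at B3LYP-D3(BJ)/def2-TZVP alike: the order holds.

How often such an estimate holds was counted on some computed cases of the class; for further cases it may hold less often.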